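Question: for the cycloaddition of `[CH2:7]=[CH:4]/[CH:5]=[CH:3]/Br` with `[CH2:8]=[CH:6]C(=O)N(C)C` to give `CN(C)C(=O)[C@H]1CC=C[C@H](Br)C1`, which numbers can all be quoted as the barrier of one and the same saddle point?

Two bonds have to be made: C7-C6 forms and C3-C8 forms. No bond on the list is broken outright. In the drawn structures C7-C4 drops to a single bond, C5-C3 drops to a single bond and C6-C8 drops to a single bond, while C4-C5 rises to a double bond. C3 carries the bromine and C6 carries the dimethylamide group. The labelled reaction is `Br/[CH:3]=[CH:5]/[CH:4]=[CH2:7].CN(C)C(=O)[CH:6]=[CH2:8]>>CN(C)C(=O)[C@H:6]1[CH2:7][CH:4]=[CH:5][C@H:3](Br)[CH2:8]1`. At the transition state the reacting atoms form a ring of six atoms, with the four-carbon partner s-cis and the approach exo.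

How high is this saddle point, and how does the answer depend on the kind of energy and on the level of theory? A convention comes before any value: unless something else is named, an energy here is an electronic energy at ωB97M-V/def2-TZVP on geometries from B3LYP-D3(BJ)/def2-SVP in the gas phase, and a barrier is counted from the separated molecules.

Under that convention the saddle point shows a 15.9 kcal/mol barrier in electronic energy above the separated molecules at ωB97M-V/def2-TZVP//B3LYP-D3(BJ)/def2-SVP in the gas phase.

Now the kind of energy is changed. Zero-point energy is the vibrational energy that a molecule keeps even in its lowest vibrational state. With it included, the calculation gives a 17.9 kcal/mol barrier in electronic energy with zero-point energy above the separated molecules at ωB97M-V/def2-TZVP//B3LYP-D3(BJ)/def2-SVP in the gas phase. The thermal terms then lead to a 16.9 kcal/mol barrier in enthalpy above the separated molecules at ωB97M-V/def2-TZVP//B3LYP-D3(BJ)/def2-SVP in the gas phase. What does the step to free energy do? Going from electronic energy to free energy (harmonic, 1 atm) at B3LYP-D3(BJ)/def2-SVP in the gas phase raises the barrier, counted from the separated molecules, by 15.7 kcal/mol. The resulting value is a 31.6 kcal/mol barrier in free energy (harmonic, 1 atm) above the separated molecules at ωB97M-V/def2-TZVP//B3LYP-D3(BJ)/def2-SVP in the gas phase. With the low modes treated differently, the same saddle point has a 32.2 kcal/mol barrier in free energy (low modes after Grimme, 1 atm) above the separated molecules at ωB97M-V/def2-TZVP//B3LYP-D3(BJ)/def2-SVP in the gas phase.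

Next the level of theory is varied on fixed geometries, the kind of energy being the electronic one again. Side by side, with the saddle point and the minima on both sides kept as optimised at B3LYP-D3(BJ)/def2-SVP, the barrier in electronic energy above the separated molecules in the gas phase comes to 9.6 kcal/mol at B3LYP-D3(BJ)/def2-SVP, 7.8 kcal/mol at PBE0-D3(BJ)/def2-SVP, 10.5 kcal/mol at PBE0-D3(BJ)/def2-TZVP and 15.9 kcal/mol at ωB97M-V/def2-TZVP. Against the level of the geometry itself, in electronic energy in the gas phase, the change from B3LYP-D3(BJ)/def2-SVP to PBE0-D3(BJ)/def2-SVP//B3LYP-D3(BJ)/def2-SVP lowers the barrier, counted from the separated molecules, by 1.9 kcal/mol. For the second functional with its other basis set, in electronic energy in the gas phase, the change from B3LYP-D3(BJ)/def2-SVP to PBE0-D3(BJ)/def2-TZVP//B3LYP-D3(BJ)/def2-SVP moves the barrier, counted from the separated molecules, by 0.8 kcal/mol, which counts as about the same.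

One choice remains, the standard state of the free energy. With the low modes after Grimme, the computed value is a 30.3 kcal/mol barrier in free energy (low modes after Grimme, 1 M) above the separated molecules at ωB97M-V/def2-TZVP//B3LYP-D3(BJ)/def2-SVP in the gas phase. In the harmonic treatment the answer closes with a 29.7 kcal/mol barrier in free energy (harmonic, 1 M) above the separated molecules at ωB97M-V/def2-TZVP//B3LYP-D3(BJ)/def2-SVP in the gas phase.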